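`O=c1o[cH:6][cH:5][cH:3][c:7]1C(F)(F)F.c1coc([C:4]#[CH:1])n1>>O=C1O[C@@H:6]2[CH:5]=[CH:3][C@@:7]1(C(F)(F)F)[C:4](c1ncco1)=[CH:1]2`

`O=c1o[cH:6][cH:5][cH:3][c:7]1Cl.c1coc([C:4]#[CH:1])n1>>O=C1O[C@H:6]2[CH:5]=[CH:3][C@:7]1(Cl)[C:4](c1ncco1)=[CH:1]2`

One class holds both reactions shown: taken from left to right as drawn, either one is a Diels-Alder reaction of a 2-pyrone with an alkyne.

One swap separates the two reactions: the group on C7. The trifluoromethyl member has a trifluoromethyl group there, the chloro member a chlorine atom. The bond changes are the same in both members.

Left-hand side: two separate molecules. One is the pyrone, a six-membered ring holding one ring oxygen with a carbonyl carbon next to it. The other is the alkyne, with a hydrogen on C1 and an oxazole ring on C4.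

Right-hand side: one molecule, a bicyclic lactone. Two bonds form, C7-C4 and C6-C1, and no bond between two atoms is gone. C4-C1, a triple bond on the left, is a double bond on the right. Reading the pyrone with alternating double bonds, C7-C3 and C5-C6 drop to single bonds, and C3-C5 rises to a double bond. C6 and C7 are now the bridgeheads, linked by three bridges: the ring oxygen with the carbonyl carbon, C5 with C3, and C1 with C4.

Now the group. On both sides it sits directly on C7, an atom whose bonds change. On the left, C7 has the carbonyl carbon and C3 as ring neighbours. On the right, C4 joins them, and the group is on the carbon at one end of the new bond C7-C4. C6, at the end of the other new bond, stands across the pyrone ring from C7.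

The four numbers rest on the structures optimised at B3LYP-D3(BJ)/def2-SVP; neither the kind of energy nor the medium changes: each number is an electronic reaction energy in the gas phase; lower means further towards the negative; at 1.0 kcal/mol or less apart, two reaction energies are too close to call; right-hand side less left-hand side, taken between the separate, relaxed molecules of the two sides: that is either member's reaction energy.

The trifluoromethyl member's reaction energy at B3LYP-D3(BJ)/def2-SVP amounts to -37.4 kcal/mol, the chloro member's to -35.9 kcal/mol; the difference comes to 1.5 kcal/mol, and the lower value belongs to the trifluoromethyl member.

The trifluoromethyl member has a reaction energy of -39.2 kcal/mol at ωB97M-V/def2-TZVP, the chloro member one of -38.3 kcal/mol, 0.9 kcal/mol from each other: no lower member is named.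

The difference, the chloro member's reaction energy less the trifluoromethyl member's, is itself a reaction energy: that of a formal exchange, the chloro member's reaction run forwards and the trifluoromethyl member's run backwards.

As the level changes, the trifluoromethyl member's reaction energy shifts by -1.8 kcal/mol, the chloro member's by -2.4 kcal/mol; the difference reads +1.5 kcal/mol at B3LYP-D3(BJ)/def2-SVP and +0.9 kcal/mol at ωB97M-V/def2-TZVP and so changes by 0.6 kcal/mol.

From 315 reactions of this class 533 pairs were formed and counted: the median shift of a reaction energy is 1.9 kcal/mol in size, the median change of a difference 0.4 kcal/mol; eight in ten differences change by 0.9 kcal/mol or less; ranking is possible at B3LYP-D3(BJ)/def2-SVP for 414 pairs: at ωB97M-V/def2-TZVP the ranking comes out the same in 391, opposite in none, too close to call in 23; that count includes this pair.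

On a further pair from this class, no correction is applied: the difference at B3LYP-D3(BJ)/def2-SVP is taken over at ωB97M-V/def2-TZVP, and eight times out of ten that misses by 0.9 kcal/mol or less; of the 414 ranked pairs the ranking survives in 391; single reaction energies are shifted at least twice as much, 1.9 kcal/mol against 0.4 kcal/mol in the median; the accuracy of either level is not what these counts test.

For this pair the rule is off by 0.6 kcal/mol, a miss within the 0.9 kcal/mol that covers eight pairs in ten; at B3LYP-D3(BJ)/def2-SVP the lower reaction energy belongs to the trifluoromethyl member; at ωB97M-V/def2-TZVP the call is too close.

How often such an estimate holds was counted on some computed cases of the class; for further cases it may hold less often.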